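The groups at the reacting atoms can be read straight from the drawn reaction, `C/[N:9]=[N+:5](\C)[N-:7]c1ccccc1.Br[C:6]#[CH:3]>>C[N:9]1[N:5](C)[N:7](c2ccccc2)[C:6](Br)=[CH:3]1`. In the left-hand partner three nitrogen atoms stand in an open chain. N9 carries a methyl group, the middle atom N5 carries a second methyl group and the formal positive charge, and N7 carries a phenyl group and the formal negative charge. In the other partner two carbon atoms are joined by a triple bond: C6 carries a bromine atom and C3 a hydrogen atom.

As drawn, from left to right, this step is a 1,3-dipolar cycloaddition of an azimine to an alkyne.

The drawn product is a ring of five atoms, closed by two new bonds. N9-C3 forms between the methyl-bearing end of the nitrogen chain and the hydrogen-bearing carbon of the alkyne. N7-C6 forms between the phenyl-bearing nitrogen and the bromine-bearing carbon. N9-N5, drawn as a double bond in the azimine, drops to a single bond in the ring. C3-C6, the triple bond of the alkyne, is drawn as a double bond in the ring. N5-N7 is drawn as a single bond on both sides of the reaction. Nothing leaves the molecules: both methyl groups, the phenyl group, the bromine atom and the hydrogen atom stay on the atoms that carried them. The formal charges of the azimine are absent from the drawn product, where N5 and N7 bear none.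

The ring runs N9, N5, N7, C6, C3 and back to N9, so its three nitrogen atoms stand in a row and its two carbon atoms stand side by side. Each ring nitrogen bears a group. The two methyl groups sit on neighbouring atoms, and the methyl group on N5 has the phenyl group on N7 as its neighbour. The phenyl group and the bromine atom also sit on neighbouring ring atoms, N7 and C6. On the other side of the ring, the methyl group on N9 neighbours the hydrogen atom on C3.

At the saddle point the reacting atoms N9, N5, N7, C6 and C3 form a ring of five atoms.

How far a bond has come means the share that it has made of its change in Wiberg bond order between the path's two ends; energies are electronic, at B3LYP-D3(BJ)/def2-SVP, in the gas phase, counted from the complex of the two partners. This step's barrier is 17.1 kcal/mol and its reaction energy -46.8 kcal/mol. At the saddle point N9-C3 measures 2.03 Å (bond order 0.39) and N7-C6 measures 2.34 Å (bond order 0.24). On the mean the two forming bonds have come 29% of their way at the saddle point; the 158 steps of its class computed alike show a median of 30%, eight of ten between 28% and 32%: this step lies at the lower edge of that span, within a point of its end. These steps split at their median reaction energy, -51.5 kcal/mol: the more downhill half has its saddle points at a median of 29%, the other half at 30%: within a point of each other: in this class the two halves do not part; this step is of the less downhill half. Three classes computed alike, in the order of their median reaction energies, each with that median and with the median of how far the bonds have come at its saddle points: this step's class, 158 steps: -51.5 kcal/mol, 30%; a six-electron ring closure of a dienylketene to a cyclohexa-2,4-dienone, 94 steps: -28.2 kcal/mol, 28%; a [1,5]-sigmatropic shift of a silyl group around a cyclopentadiene ring, 152 steps: +1.4 kcal/mol, 51%. On a next step of this step's class allow for 2 points to either side of the class's median: eight of ten or more of its steps lie within that.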